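`CCOc1cc[c:4]([O:1]/[C:9](C(F)(F)F)=[N:2]/C)cc1`

C4-N2 has to be made and C4-O1 has to be broken in `CCOc1cc[c:4]([O:1]/[C:9](C(F)(F)F)=[N:2]/C)cc1>>CCOc1cc[c:4]([N:2](C)[C:9](C(F)(F)F)=[O:1])cc1`. As drawn, from left to right, this step is a Chapman rearrangement.

The left-hand molecule, `CCOc1cc[c:4]([O:1]/[C:9](=[N:2]/C)C(F)(F)F)cc1`, is an aryl imidate. Its benzene ring carries an ethoxy group para to C4, the ring carbon that bears O1. C4 has two ring neighbours and no hydrogen. O1 has two single bonds, one to C4 and one to C9. C9 has three partners: O1, a trifluoromethyl group and N2, which is joined to it by a double bond. N2 carries a methyl group and no hydrogen. Read along the chain, the atoms run C4, O1, C9, N2, with C4 and N2 at the two ends.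

The right-hand molecule, `CCOc1cc[c:4]([N:2](C)[C:9](=[O:1])C(F)(F)F)cc1`, is an amide and an isomer of the left-hand one. Here the atoms run O1, C9, N2, C4, and the ends of the chain are O1 and C4. The new bond C4-N2 ties the aromatic ring directly to nitrogen, and C4-O1 is gone. O1-C9 rises to a double bond, which makes O1 a carbonyl oxygen with C9 as its single partner. C9-N2 drops to a single bond. N2 now has three single bonds: to C4, to C9 and to its methyl group.

Only the level of the energy changes: the geometries are those of B3LYP-D3(BJ)/def2-SVP; each reaction energy is taken between the reactant and the product, each at its lowest located minimum; the comparison is of electronic energies in the gas phase. At M06-2X/def2-TZVP this step's reaction energy is -20.9 kcal/mol; at ωB97M-V/def2-TZVP it is -22.7 kcal/mol: the reaction energy shifts by -1.8 kcal/mol. For this class (151 counted steps), the shift has a median of -1.2 kcal/mol, eight of ten from -1.7 kcal/mol to -0.7 kcal/mol; among those counted, this step lies under that span. With a further step of this class in hand, take 1.2 kcal/mol off its reaction energy at M06-2X/def2-TZVP to estimate the one at ωB97M-V/def2-TZVP, usually to within 0.5 kcal/mol, as far as that span reaches from the median; such a margin covers the move from one level to the other and says nothing of the error left at the second. Applied to this step, the rule turns -20.9 kcal/mol into -22.1 kcal/mol (less 1.2 kcal/mol); the value computed at ωB97M-V/def2-TZVP is -22.7 kcal/mol; the difference, 0.6 kcal/mol, is outside the margin.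

How often such an estimate holds was counted on some computed cases of the class; for further cases it may hold less often.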